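Question: what happens to the bonds of the reactant below on the way from the reactant end of the path to the product end, and how high is the barrier between the two?

The path starts at the left side of this drawing: `C[C:8]#[N+:7][CH-:9]/[C:2](C)=[C:5](/C1CC1)[CH3:6]>>C/[CH:8]=[N:7]/[CH:9]=[C:2](/C)[C:5](C1CC1)=[CH2:6]`. As drawn, from left to right, this step is a [1,6] shift of hydrogen from a methyl group, cis to the dipole on the far carbon of the vinyl group, to the nitrile carbon of a C-vinyl nitrile ylide, giving a 2-azatriene.

In the reactant, C8 carries a methyl group and is triply bonded to N7, which bears the positive formal charge. N7 is joined to C9, which carries one hydrogen and bears the negative formal charge. C9 is joined to C2, and C2 carries a methyl group and is doubly bonded to C5. C5 carries a cyclopropyl group and the methyl carbon C6, and H6 is one of the three hydrogens on C6. The atoms C6, C5, C2, C9, N7 and C8 make up a chain, with the hydrogen donor C6 at one end and the nitrile carbon C8 at the other.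

As drawn, H6-C6 breaks and H6-C8 forms. In the same step, C6-C5 rises to a double bond, C5-C2 drops to a single bond, C2-C9 rises to a double bond and N7-C8 drops from a triple to a double bond. C6 ends up as a methylene end, C8 carries the former H6, and the product bears no formal charges.

Two conventions apply from here on. Unless something else is named, barriers are counted from the minimum at the reactant end of the path and given in electronic energy, in the gas phase, at B3LYP-D3(BJ)/def2-SVP. Also, by bond order is meant the Wiberg bond order in the IAO basis, by charge the IAO charge.

Where does H6 stand between C6 and C8 along the stretch in which the bonds change? 50% of the way along the stretch of the path in which the bonds change, the electronic energy at B3LYP-D3(BJ)/def2-SVP in the gas phase lies 9.3 kcal/mol above the minimum at the reactant end of the path; H6-C8 measures 1.55 Å (bond order 0.26), H6-C6 measures 1.21 Å (0.67).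

Where does the transition state lie? 56% of the stretch of the path in which the bonds change lies before the transition state.

How high is the barrier at that point? The calculation gives a 9.8 kcal/mol barrier at B3LYP-D3(BJ)/def2-SVP in the gas phase, in electronic energy, above the minimum at the reactant end of the path. Beside it stands a 13.4 kcal/mol barrier at ωB97M-V/def2-TZVP//B3LYP-D3(BJ)/def2-SVP in the gas phase, in electronic energy, above the minimum at the reactant end of the path.

Is this transition state early, central or late? Early or late is judged here by the bond orders: on average the two forming and breaking bonds have come 41% of their way at the transition state (early under 40%, late over 60%), which makes it central; the place on the way, in per cent of the stretch, is a second measure. Along the path the bonds change in one stage.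

H6 is the atom to follow once more, now on the far side of the transition state. 95% of the way along the stretch of the path in which the bonds change, the electronic energy at B3LYP-D3(BJ)/def2-SVP in the gas phase lies 5.5 kcal/mol below the minimum at the reactant end of the path; H6-C8 measures 1.11 Å (bond order 0.86), H6-C6 measures 1.98 Å (0.05). The point at 95% of that stretch is not the path's end: its energy stands 14.6 kcal/mol above the minimum at the product end of the path. The step as a whole carries a -20.1 kcal/mol reaction energy at B3LYP-D3(BJ)/def2-SVP in the gas phase, in electronic energy, between the minima at the two ends of the path.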